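`C/[N:8]=[N+:9](\C)[N-:1]C(=O)C(F)(F)F.N#CC[C:5]#[CH:4]>>C[N:8]1[N:9](C)[N:1](C(=O)C(F)(F)F)[CH:4]=[C:5]1CC#N`

`C/[N:8]=[N+:9](\C)[N-:1]C(=O)C(F)(F)F.C[C:5]#[CH:4]>>C[N:8]1[N:9](C)[N:1](C(=O)C(F)(F)F)[CH:4]=[C:5]1C`

As drawn, from left to right, either reaction is a 1,3-dipolar cycloaddition of an azimine to an alkyne.

The azimine is the same molecule in the cyanomethyl member and the methyl member: a chain of three nitrogens, N8, N9 and N1. N8 carries a methyl group and is double-bonded to N9, which carries a second methyl group and the positive formal charge. N1 carries the negative formal charge and a trifluoroacetyl group. The partner in each member is a terminal alkyne with a triple bond between C4 and C5, and C4 bears a hydrogen. Two bonds form, N8-C5 and N1-C4, and no bond is drawn as breaking. N8-N9 drops to a single bond, and C5-C4 is drawn as a double bond in the products. The one group that is changed stands on C5, an atom that gains a bond: a methyl group in the methyl member, and in the cyanomethyl member a methylene carbon that carries a cyano group. The methylene carbon separates that cyano group from C5. Each product is a ring of five atoms, N8, N9, N1, C4 and C5, with a double bond between C4 and C5 and no formal charges. In it the changed group stands on the ring carbon bonded to N8, and the trifluoroacetyl group stands on N1, the ring nitrogen bonded to C4, which keeps its hydrogen.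

The energies in both media rest on the geometries optimised in the gas phase; all barriers here are electronic energies from one level, B3LYP-D3(BJ)/def2-SVP; no lower barrier is named where the two lie within 1.0 kcal/mol; for either member a barrier is the height above the separated molecules. For the cyanomethyl member the barrier in the gas phase is 4.6 kcal/mol, for the methyl member it is 8.3 kcal/mol; the gap is 3.7 kcal/mol, and the lower barrier is the cyanomethyl member's. In a conductor-like polarizable continuum model of acetonitrile, the cyanomethyl member has a barrier of 11.8 kcal/mol and the methyl member one of 13.5 kcal/mol: the cyanomethyl member has the lower barrier, by 1.7 kcal/mol. The barriers move by +7.2 kcal/mol for the cyanomethyl member and by +5.2 kcal/mol for the methyl member between the gas phase and the conductor-like model of acetonitrile: the gap (the methyl member's barrier less the cyanomethyl member's) goes from +3.7 kcal/mol to +1.7 kcal/mol and so moves by 2.0 kcal/mol. Taking the counted pairs of the class together, 354 pairs of 297 reactions, a barrier's move has a median size of 3.7 kcal/mol, a gap's move one of 1.1 kcal/mol, and eight of ten gaps move by no more than 2.1 kcal/mol; 213 of the pairs have a gap that is called in the gas phase: in the conductor-like model of acetonitrile the order is kept in 173 of these, turned round in 2 and too close to call in 38; this pair is one of those counted. Should a further pair of this class come up, the gap in the conductor-like model of acetonitrile is usually found within 2.1 kcal/mol of the gap in the gas phase; a barrier by itself moves by 3.7 kcal/mol in the median, at least twice as far as a gap (1.1 kcal/mol); how true the continuum model is lies outside these numbers. This pair's own move of the gap, 2.0 kcal/mol, lies within the 2.1 kcal/mol that covers eight cases of ten; the order of the two holds, with the cyanomethyl member the lower in the gas phase as in the conductor-like model of acetonitrile.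

How often such an estimate holds was counted on some computed cases of the class; for further cases it may hold less often.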